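`C[Se:7]c1ccccc1Cl.FC(F)(F)[C:6](=[O:9])[O:5][OH:1]`

Four bonds to watch today: Se7-O1 and H1-O9 have to form, O1-H1 and O1-O5 have to break, in `C[Se:7]c1ccccc1Cl.FC(F)(F)[C:6](=[O:9])[O:5][OH:1]>>C[Se@@:7](c1ccccc1Cl)=[O:1].FC(F)(F)[C:6]([OH:9])=[O:5]`. As drawn, from left to right, this step is an oxidation of a selenide to the selenoxide by a peracid. Partner A is `C[Se:7]c1ccccc1Cl`, which bears Se7, and partner B is `[O:9]=[C:6]([O:5][OH:1])C(F)(F)F`, which bears O1, O5, C6, H1 and O9.

What do you see around the reacting atoms? Se7 carries a methyl group and a benzene ring, and the chlorine stands on the ring carbon next to the one bearing Se7. O1 holds H1 and is joined through O5 to C6. C6 carries the trifluoromethyl group and the doubly bonded O9. Now compare the acid on the right: H1 has reached O9, O5-C6 rises to a double bond and C6-O9 drops to a single bond.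

So the open questions are these. Does the path pass through an intermediate? Does Se7-O1 change ahead of H1-O9? Which partner gives electrons? How high is the barrier?

Take the path itself: the path has a single stage. Keep the starting geometry in mind, with O1-O5 at 1.43 Å at the reactant end of the path and O1-H1 at 0.99 Å. The saddle point then shows 2.38 Å for Se7-O1 and 1.86 Å for H1-O9 and 0.99 Å for O1-H1 and 1.72 Å for O1-O5 at the transition state.

How far has each bond come? For the terms, by bond order is meant the Wiberg bond order in the IAO basis, by charge the IAO charge, at B3LYP-D3(BJ)/def2-SVP. Take the two bonds on O1 that involve the heavy atoms: Se7-O1 has made 29% of its change in bond order at the transition state, and O1-O5 has made 37% of its change in bond order. Turn to the hydrogen: H1-O9 has made 8% of its change in bond order, and O1-H1 has made 2% of its change in bond order. Across the whole set, on average the four forming and breaking bonds stand at 19% of their change in bond order, and this is an early transition state.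

What of the sequence? Along the path Se7-O1 changes before H1-O9, and along the path O1-H1 lags behind O1-O5. For the hydrogen's two bonds, along the path H1-O9 and O1-H1 change together.

Now, who gives electrons? Begin with the orbitals: the gap from the HOMO of partner A to the LUMO of partner B at B3LYP-D3(BJ)/def2-SVP, 4.1 eV, is smaller than the gap from the HOMO of partner B to the LUMO of partner A at B3LYP-D3(BJ)/def2-SVP, 8.1 eV. The charges at the saddle point answer directly: partner A has given up 0.35 e of charge at the transition state, and partner B has taken up 0.35 e of charge at the transition state.

Finally, the energy. The level is ωB97M-V/def2-TZVP//B3LYP-D3(BJ)/def2-SVP in the gas phase, the energies are given in electronic energy with zero-point energy and a barrier is counted from the complex of the two partners, unless something else is named. You face a 15.3 kcal/mol barrier at ωB97M-V/def2-TZVP//B3LYP-D3(BJ)/def2-SVP in the gas phase, in electronic energy with zero-point energy, above the complex of the two partners. And where does the step end? The calculation places it at a reaction energy of -42.0 kcal/mol at ωB97M-V/def2-TZVP//B3LYP-D3(BJ)/def2-SVP in the gas phase, in electronic energy with zero-point energy, between the minima at the two ends of the path.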